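Start with what the forecaster could see: the structures, the bonds that change, the level, the medium and the question. It saw no number of the calculation, so every energy and every distance at the saddle point lay hidden from it. Here is the step as you would see it on the board: `CCC(=O)[C@H:9]1[C:6](=O)[O:4][C:2]1=C(C)C>>CCC(=O)[CH:9]=[C:2]=C(C)C.O=[C:6]=[O:4]`. The step drawn here, read from left to right, is a loss of carbon dioxide from a 4-alkylidene beta-lactone to an allene.

Read the reactant with me. It holds a four-membered ring. Walk round that ring: C9 is bonded to C6, C6 to O4, O4 to C2, and C2 back to C9. C6 carries the carbonyl oxygen of the lactone. C2 carries an exocyclic double bond to a carbon with two methyl groups. C9 carries a hydrogen and the propanoyl group. What has to happen? C9-C6 breaks and O4-C2 breaks, so the ring is gone. C9-C2 rises to a double bond, C6-O4 rises to a double bond, and carbon dioxide leaves. On the other side, C2 ends up with a double bond to each of its two carbon neighbours.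

What would you make of this from the drawing alone? The forecaster reasoned that the propanoyl group on C9 would hold negative charge at C9. It argued that a stretching C9-C6 bond would leave positive charge at C6 with help from the lone pairs of O4. It reasoned that a stretching O4-C2 bond would leave a poorly stabilised cation at C2. The forecaster concluded that C9-C6 would be clearly the longer of the two at the transition state. O4-C2 was expected to stretch only mildly. The forecaster pictured one bond well on its way and the other hardly started. The transition state should then sit in a central position. And the height of the pass? The forecaster assumed that carbon dioxide and the allene pi system would form only after considerable stretching of the ring. It thought that the acyl group on C9 should ease the climb somewhat.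

Now open the calculation, and take the ring bond between the two carbons. You begin with C9-C6 at 1.54 Å at the reactant end of the path and arrive at C9-C6 at 1.86 Å at the transition state. The forecast of 2.10 Å for C9-C6 is 0.24 Å longer than the calculated value.

Turn to the carbon-oxygen bond of the ring. In the optimised structures you meet O4-C2 at 1.43 Å at the reactant end of the path, and then O4-C2 at 2.09 Å at the transition state. The forecast of 1.75 Å for O4-C2 is 0.34 Å shorter than the calculated value. The forecast that C9-C6 would be clearly the longer of the two does not hold: O4-C2 is the longer at the transition state.

How high is the pass? One convention comes ahead of any energy: unless something else is named, an energy here is an electronic energy at PBE0-D3(BJ)/def2-SVP on geometries from B3LYP-D3(BJ)/def2-SVP in the gas phase, and a barrier is counted from the reactant at its lowest located minimum. For the step as a whole, the computed figure is a reaction energy of 4.9 kcal/mol in electronic energy between the separate, relaxed molecules of the two sides at PBE0-D3(BJ)/def2-SVP//B3LYP-D3(BJ)/def2-SVP in the gas phase. The calculation gives the climb itself as a 45.7 kcal/mol barrier in electronic energy above the reactant at its lowest located minimum at PBE0-D3(BJ)/def2-SVP//B3LYP-D3(BJ)/def2-SVP in the gas phase. The blind forecast of 30.0 kcal/mol for the barrier in electronic energy above the reactant at its lowest located minimum at PBE0-D3(BJ)/def2-SVP//B3LYP-D3(BJ)/def2-SVP in the gas phase lies 15.7 kcal/mol under the calculated value.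

Bonding comes next, and here the bond orders are of Wiberg's kind, in the IAO basis and the charges are IAO charges, at B3LYP-D3(BJ)/def2-SVP. How far have the bonds come at the saddle point? For the two ring bonds that break, the calculation finds a bond order of 0.47 for C9-C6 at the transition state and a bond order of 0.23 for O4-C2. For the two bonds that end up double, the optimised structure has a bond order of 1.26 for C9-C2 and a bond order of 1.50 for C6-O4. Put the breaking bonds on a scale from reactant to product: C9-C6 stands at 48% of its change in bond order, and O4-C2 stands at 76% of its change in bond order. On average the two breaking bonds stand at 62% of their change in bond order. The blind forecast that the transition state would be central does not hold: the transition state is late. PBE0-D3(BJ)/def2-SVP puts this step's reaction energy too high: on the same geometries ωB97M-V/def2-TZVP gives -2.4 kcal/mol. In electronic energy the step is therefore downhill, not uphill.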